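`COCC[S@H+:3][Si-:1](C)C`

On the board we have one bond to make and one to break: Si1-H3 forms and S3-H3 breaks. Here is the step as we draw it, `COCC[S@H+:3][Si-:1](C)C>>COCC[S:3][SiH:1](C)C`.

The step drawn here, read from left to right, is a shift of a hydrogen from sulfur to silicon in the Lewis adduct of a silylene with a single thiol molecule, the second half of the insertion into the S-H bond, computed in the gas phase.

Let us count neighbours on each side. On the left, S3 carries three: the carbon of the methoxyethyl chain, H3 and Si1. Si1 also carries three: S3 and two methyl groups. The drawing puts a formal plus on S3 and a formal minus on Si1. On the right, both formal charges are gone, S3 has two neighbours and Si1 has four. The Si1-S3 link is drawn as a single bond on both sides, and H3 is the atom that changes partners.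

So we have two questions for the calculation. How high is the saddle point between these two structures, and how far does that number differ from level to level? We optimise the saddle point and the minima on both sides at B3LYP-D3(BJ)/def2-SVP, and every other level is a single-point energy on those same structures. One convention goes up in the corner of the board: what follows is electronic energy at B3LYP-D3(BJ)/def2-SVP in the gas phase, with each barrier counted from the reactant at its lowest located minimum, wherever nothing else is named.

Let us take the shifts ahead of the barriers. The first two levels on our list share a basis set, and the third keeps the basis set of the geometry's own level. Starting at the top of the list, from B3LYP-D3(BJ)/def2-SVP to B3LYP/6-31G(d)//B3LYP-D3(BJ)/def2-SVP the barrier, counted from the reactant at its lowest located minimum, moves by 0.1 kcal/mol: the two values count as about the same (this shift includes the effect of dropping the dispersion correction); both barriers are in electronic energy in the gas phase. For the second entry, from B3LYP-D3(BJ)/def2-SVP to M06-2X/6-31G(d)//B3LYP-D3(BJ)/def2-SVP the barrier, counted from the reactant at its lowest located minimum, rises by 3.1 kcal/mol; both barriers are in electronic energy in the gas phase. For the third entry, from B3LYP-D3(BJ)/def2-SVP to ωB97X-D/def2-SVP//B3LYP-D3(BJ)/def2-SVP the barrier, counted from the reactant at its lowest located minimum, rises by 1.3 kcal/mol; both barriers are in electronic energy in the gas phase.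

Now we write down the barriers themselves, in the same order. Our starting line carries a 12.4 kcal/mol barrier at B3LYP-D3(BJ)/def2-SVP in the gas phase, in electronic energy, above the reactant at its lowest located minimum. Beneath it we write a 12.3 kcal/mol barrier at B3LYP/6-31G(d)//B3LYP-D3(BJ)/def2-SVP in the gas phase, in electronic energy, above the reactant at its lowest located minimum. The next line holds a 15.5 kcal/mol barrier at M06-2X/6-31G(d)//B3LYP-D3(BJ)/def2-SVP in the gas phase, in electronic energy, above the reactant at its lowest located minimum. The list closes with a 13.7 kcal/mol barrier at ωB97X-D/def2-SVP//B3LYP-D3(BJ)/def2-SVP in the gas phase, in electronic energy, above the reactant at its lowest located minimum.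

What about the two ends of the step, the right-hand structure set against the left-hand one? We start a second column for that question. Its top line carries a -50.3 kcal/mol reaction energy at B3LYP-D3(BJ)/def2-SVP in the gas phase, in electronic energy, between the reactant and the product, each at its lowest located minimum. Beneath it we write a -53.8 kcal/mol reaction energy at B3LYP/6-31G(d)//B3LYP-D3(BJ)/def2-SVP in the gas phase, in electronic energy, between the reactant and the product, each at its lowest located minimum. The next line holds a -53.7 kcal/mol reaction energy at M06-2X/6-31G(d)//B3LYP-D3(BJ)/def2-SVP in the gas phase, in electronic energy, between the reactant and the product, each at its lowest located minimum. The column closes with a -54.0 kcal/mol reaction energy at ωB97X-D/def2-SVP//B3LYP-D3(BJ)/def2-SVP in the gas phase, in electronic energy, between the reactant and the product, each at its lowest located minimum.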